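Which bonds have to be broken and made, between which labelled atoms, when `C[C@@:2]1(c2ccncc2)[CH2:7][C:4](=O)[O:6]1>>C[C:2](c1ccncc1)=[CH2:7].O=[C:4]=[O:6]` runs from left to right?

The step drawn here, read from left to right, is a loss of carbon dioxide from a beta-lactone ([2+2] cycloreversion to an alkene).

C7-C4 and C2-O6 break, and no bond forms between atoms that start apart. C7-C2 rises to a double bond, and O6-C4 rises to a double bond. The reactant `C[C@@:2]1(c2ccncc2)[CH2:7][C:4](=O)[O:6]1` holds a four-membered ring of C2, C7, C4 and O6. C2 carries a methyl group and a pyridine ring, attached through the ring carbon opposite the nitrogen, and it is drawn as a stereocentre. C7 is a methylene carbon with two hydrogens. C4 is the carbonyl carbon of the lactone, with a doubly bonded oxygen outside the four-membered ring and a single bond to O6. The product `[CH2:7]=[C:2](C)c1ccncc1` is the alkene, with C7 as its methylene end, and C2 is no stereocentre there. The product `O=[C:4]=[O:6]` is carbon dioxide, in which C4 holds O6 and the former carbonyl oxygen by two double bonds.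

One level serves throughout, B3LYP-D3(BJ)/def2-SVP, and the energies are electronic; every structure stays as optimised in the gas phase; a solvent model changes the energy alone; the zero of every barrier is the reactant at its lowest located minimum. This step's barrier is 33.8 kcal/mol in the gas phase and 31.7 kcal/mol in a conductor-like polarizable continuum model of toluene: the change of medium shifts the barrier by -2.1 kcal/mol. Taking the 172 counted steps of the class together, this change of medium moves the barrier by -2.1 kcal/mol in the median; -3.5 kcal/mol to -0.3 kcal/mol covers eight of ten steps; this step belongs to those counted and lies within that span. If a further step of this class is in question, take 2.1 kcal/mol off its barrier in the gas phase to estimate the one in the conductor-like model of toluene, in most cases within 1.8 kcal/mol, the span's greatest distance from the median; no error of a continuum model is in that margin, only the spread of the shift; with 1.8 kcal/mol of margin on 2.1 kcal/mol, eight cases of ten share the sign of the shift, while its size runs from -3.5 kcal/mol to -0.3 kcal/mol. For the step at hand, 33.8 kcal/mol less 2.1 kcal/mol gives 31.7 kcal/mol, the very value computed in the conductor-like model of toluene, to the tenth; without the 2.1 kcal/mol of the rule the gap is 2.1 kcal/mol.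

How often such an estimate holds was counted on some computed cases of the class; for further cases it may hold less often.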